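In `CCC/[C:3]([CH:2]=[CH2:7])=[CH:1]/[C:4](C)=[C:9]=O>>CCC[C:3]1=[CH:2][CH2:7][C:9](=O)[C:4](C)=[CH:1]1` no sigma bond has to be broken, and the one bond to make is C9-C7. As drawn, from left to right, this step is a six-electron ring closure of a dienylketene to a cyclohexa-2,4-dienone.

Reactant first, reading along the chain. C9 is the ketene carbon, double-bonded to oxygen and to C4. C4 carries a methyl group and has a single bond to C1. C1 has one hydrogen and a double bond to C3. C3 carries a propyl group and a vinyl group: C2 is the vinyl carbon with one hydrogen, and C7 is its methylene end. Making C9-C7 joins the two ends of this system. The double bonds have to move around it: C9-C4 drops to a single bond, C1-C3 drops to a single bond, C2-C7 drops to a single bond, C4-C1 rises to a double bond, and C3-C2 rises to a double bond. New in `CCC[C:3]1=[CH:2][CH2:7][C:9](=O)[C:4](C)=[CH:1]1`: a six-membered carbon ring closed by C9-C7, with C9 now a ring ketone carbon and C7 a ring methylene bonded to C2 and C9.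

On geometries from B3LYP-D3(BJ)/def2-SVP throughout: electronic energies in the gas phase, with barriers from the reactant at its lowest located minimum. This step's barrier reads 9.9 kcal/mol at B3LYP-D3(BJ)/def2-SVP and 11.0 kcal/mol at B3LYP-D3(BJ)/def2-TZVP, a move by +1.1 kcal/mol. Among the 115 steps of its class computed alike the median move is +1.3 kcal/mol; between +0.9 kcal/mol and +1.8 kcal/mol lie eight of ten: this step lies inside that span. What to allow for on a next step of this class computed alike: 0.5 kcal/mol around the barrier at B3LYP-D3(BJ)/def2-SVP with the class's median added, as in eight of ten or more of these steps. Left as it stands, this step's 9.9 kcal/mol at B3LYP-D3(BJ)/def2-SVP lies 1.1 kcal/mol from its barrier at B3LYP-D3(BJ)/def2-TZVP; adding the median gives 11.2 kcal/mol and leaves 0.2 kcal/mol: within the allowance. The 115 steps counted do not include this step.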